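Which bonds have to change in `c1n(-c2c(C=O)nc3N(C(=O)N(C[CH:1]=[CH2:8])c4[c:3]c(NCCOC)c(cn4)C#N)CCCc3c2)cc(n1)C>>C1[C@@H:1]([c:3]2c(c(C#N)cnc2N1C(=O)N1c2nc(C=O)c(cc2CCC1)-n1cc(C)nc1)NCCOC)[CH2:8]`? C1-C3 has to form, joining a ring carbon to the inner carbon of the allyl group. C8-C1, the double bond of that group, drops to a single bond. The drawing marks no bond as breaking, and that claim deserves checking against the lengths.

What stands around the reacting atoms? C3 carries no hydrogen and belongs to a pyridine ring, between the carbon holding the methoxyethylamino group and the carbon holding the urea nitrogen. That same nitrogen carries the allyl group, whose methylene joins it to C1. C8 is the terminal carbon, and in the product it is a methylene radical centre attached to C1. As drawn, the step is a closure of a five-membered ring by an aryl radical on an allyl group.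

A sceptic needs to know several things before believing any of this. How far apart are C1 and C3 at the saddle? What length does C8-C1 have there, set beside its length on either side? The transition state has C1-C3 measuring 2.26 Å in the transition structure and C8-C1 measuring 1.35 Å in the transition structure. The reactant has C8-C1 at 1.33 Å at the start of the path. The product has a C1-C3 length of 1.52 Å in the path's last minimum and C8-C1 measuring 1.49 Å at the product end.

Lengths say nothing about energy, so how large is the barrier, and where does the step finish? For the energies, barriers count from the minimum at the start of the path, in gas-phase electronic energy. Behind the geometries and energies stands a neural network potential, OrbMol v2. For this ring closure the calculation yields a 1.4 kcal/mol barrier. The whole step comes with a -31.2 kcal/mol reaction energy, from one end of the path to the other. The path started from a single starting conformer. The potential approximates ωB97M-V/def2-TZVPD.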